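Around the reacting atoms of the reactant stand a methylene end, a carbonyl oxygen, a methyl group and a trifluoroacetyl group: `C=[C:4]1[O:1][C:5](=O)[C@@:6]1(C)C(=O)C(F)(F)F>>C=[C:4]=[O:1].C[C:6](C(=O)C(F)(F)F)=[C:5]=O`. As drawn, from left to right, this step is a [2+2] cycloreversion of a 4-alkylidene beta-lactone to two ketenes. The reactant, `C=[C:4]1[O:1][C:5](=O)[C@@:6]1(C)C(=O)C(F)(F)F`, holds a ring of four atoms, and all four of them react: C4, O1, C5 and C6, joined in that sequence, with C6 bonded back to C4. C4 carries the methylene end through an exocyclic carbon-carbon double bond and has no other substituent outside the ring. O1 is the ring oxygen, bonded to C4 on one side and to C5 on the other. C5 is the carbonyl carbon of the lactone, with its carbonyl oxygen outside the ring. C6 is a quaternary stereocentre, bonded to C4 and C5 in the ring, to a methyl group, and to the trifluoroacetyl group, whose carbonyl carbon bears a trifluoromethyl group. Neither the methyl group nor the trifluoroacetyl group has a bond among those that change. Two ring bonds break, C6-C4 and C5-O1, and they lie on opposite sides of the ring. C6-C5 rises to a double bond, and O1-C4 rises to a double bond. In `C=[C:4]=[O:1]`, O1 is a terminal oxygen, and C4 bears it and the methylene end by two double bonds. In `C[C:6](=[C:5]=O)C(=O)C(F)(F)F`, C6 bears the methyl and trifluoroacetyl groups and a double bond to C5, which keeps its carbonyl oxygen. Geometries from B3LYP-D3(BJ)/def2-SVP; on them electronic energies in the gas phase, barriers from the reactant at its lowest located minimum. 46.1 kcal/mol at B3LYP-D3(BJ)/def2-SVP, 49.0 kcal/mol at ωB97M-V/def2-TZVP: this step's barrier moves by +2.9 kcal/mol between the two. That move has a median of +2.0 kcal/mol in its class (54 steps computed alike) and runs from +0.8 kcal/mol to +3.5 kcal/mol in eight of ten: this step lies inside that span. For a next step of this class computed alike: add the class's median to the barrier at B3LYP-D3(BJ)/def2-SVP and allow for 1.5 kcal/mol: in eight of ten or more of these steps the sum lay that near the barrier at ωB97M-V/def2-TZVP. For this step the sum is 48.1 kcal/mol and the barrier at ωB97M-V/def2-TZVP 49.0 kcal/mol: 0.9 kcal/mol apart, within the allowance; taken as it is, the barrier at B3LYP-D3(BJ)/def2-SVP misses that at ωB97M-V/def2-TZVP by 2.9 kcal/mol; this step is itself among the 54 steps counted.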